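The bonds at stake in `C[C:7]1=[C:9](c2ccc(F)cc2)[CH2:3][O:5][S@:4](=O)[CH2:6]1>>C[C:7]([C:9](c1ccc(F)cc1)=[CH2:3])=[CH2:6].O=[S:4]=[O:5]` are C6-S4 and C3-O5, and both have to break; no pair of atoms that is unbonded on the left ends up joined on the right. The step drawn here, read from left to right, is a retro-hetero-Diels-Alder loss of sulfur dioxide from a sultine to a diene.

The starting material `C[C:7]1=[C:9](c2ccc(F)cc2)[CH2:3][O:5][S@:4](=O)[CH2:6]1` is a six-membered ring of four carbons, one oxygen and one sulfur, running C7, C9, C3, O5, S4, C6 and back to C7. C7 and C9 are the two alkene carbons of the ring, joined by the C7-C9 double bond. C7 bears a methyl group, and C9 bears a phenyl ring with fluorine in the para position. C3 and C6 are both methylene carbons: C3 stands between C9 and the ring oxygen O5, while C6 stands between C7 and the sulfur S4. O5 is singly bonded to S4, and S4 carries a second oxygen outside the ring, joined by a double bond. S4 is a stereocentre as drawn.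

With C6-S4 and C3-O5 cut, the ring is gone and two molecules leave. The four ring carbons become the open diene `[CH2:6]=[C:7](C)[C:9](=[CH2:3])c1ccc(F)cc1`: C6-C7 rises to a double bond, C9-C3 rises to a double bond, and C7-C9 drops to a single bond, with C6 and C3 now methylene ends. The sulfur and its two oxygens become `O=[S:4]=[O:5]`: O5-S4 rises to a double bond, and S4 is a stereocentre no longer.

One level throughout, B3LYP-D3(BJ)/def2-SVP, geometries and harmonic frequencies included; 298.15 K, an ideal gas at 1 atm; in this class one molecule passes through the saddle point; each barrier is taken from the reactant at its lowest located minimum. The path computed for this step runs through the exo saddle point, though the endo one is lower in energy. To reach a free energy of activation the electronic barrier is corrected for zero-point energy, for thermal enthalpy and, through minus the temperature times its change, for entropy. This step's barrier: 21.3 kcal/mol in electronic energy, 19.5 kcal/mol in free energy; the correction is -1.8 kcal/mol. The entropy term alone comes to -0.1 kcal/mol: a single molecule keeps its translation and nearly all its rotation on the way to the saddle point. The class is counted over 324 steps: their median correction is -1.9 kcal/mol, and four in five of them fall between -2.3 kcal/mol and -1.2 kcal/mol; the step told here lies inside that range. Taking 1.9 kcal/mol off the electronic barrier of each of these steps gave the one in free energy to within 0.7 kcal/mol in at least four cases in five: the margin to keep. 21.3 kcal/mol less 1.9 kcal/mol leaves 19.4 kcal/mol; computed: 19.5 kcal/mol; the gap, 0.1 kcal/mol, lies inside the margin.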